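Look at what all four paths share. They start from the same two molecules, the dipole `C=C/[CH:8]=[N+:1](\C)[CH2-:7]` and the alkene `C/[CH:2]=[CH:3]\OC(F)(F)F`. In the dipole, N1 carries a methyl group and a formal plus charge, C7 carries the formal minus charge, and C8 carries the vinyl group. In the alkene, C2 bears a methyl group and C3 the trifluoromethoxy group. What happens to them? The three atoms C8, N1 and C7 join the two atoms C2 and C3, two new bonds form, and a ring of five atoms closes. Here it is drawn for path 1: `C=C/[CH:8]=[N+:1](\C)[CH2-:7].C/[CH:2]=[CH:3]\OC(F)(F)F>>C=C[C@H:8]1[N:1](C)[CH2:7][C@@H:3](OC(F)(F)F)[C@H:2]1C`. On every path C8-N1 drops to a single bond and C2-C3 drops to a single bond.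

So where is the fork? It lies in two places. One is the pairing of the ends: path 1 and path 2 form C8-C2 and C7-C3, while path 3 and path 4 form C8-C3 and C7-C2. The other is a name: with the methyl group as reference, the transition states of path 1 and path 3 are endo, those of path 2 and path 4 exo. Path 1 ends in `C=C[C@@H]1[C@H](C)[C@H](OC(F)(F)F)CN1C`, path 3 in `C=C[C@H]1[C@@H](OC(F)(F)F)[C@@H](C)CN1C`, path 4 in `C=C[C@@H]1[C@@H](OC(F)(F)F)[C@@H](C)CN1C` and path 2 in `C=C[C@H]1[C@H](C)[C@H](OC(F)(F)F)CN1C`. You now have three questions. Does the pairing of the ends go with the height of the barrier? Does the name? And what do the reaction energies do?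

Now to the transition states, with a word on terms: charges are IAO charges and bond orders are Wiberg bond orders in the IAO basis, at B3LYP-D3(BJ)/def2-SVP. Where do the new bonds stand on path 1? C8-C2 stands at 21% of its change in bond order at the transition state of path 1, and C7-C3 stands at 30% of its change in bond order. The alkene carbons carry a charge of -0.18 e on C2 and a charge of 0.00 e on C3. Turn to the other pairing, endo again: C8-C3 stands at 24% of its change in bond order at the transition state of path 3, and C7-C2 stands at 29% of its change in bond order. Its alkene carbons carry a charge of -0.03 e on C3 and a charge of -0.16 e on C2. Now the exo path with that pairing: C8-C3 stands at 21% of its change in bond order at the transition state of path 4, and C7-C2 stands at 27% of its change in bond order. There you find a charge of -0.02 e on C3 and a charge of -0.16 e on C2. Then the exo path with the pairing of path 1: C8-C2 stands at 21% of its change in bond order at the transition state of path 2, and C7-C3 stands at 27% of its change in bond order. Its alkene carbons carry a charge of -0.16 e on C2 and a charge of -0.01 e on C3. In the calculation, the transition state is early in all four paths.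

How high are the barriers? First the convention: what follows is electronic energy at ωB97M-V/def2-TZVP on geometries from B3LYP-D3(BJ)/def2-SVP in the gas phase, with each barrier counted from the separated molecules, wherever nothing else is named. Path 1 has a barrier of 1.3 kcal/mol in electronic energy above the separated molecules at ωB97M-V/def2-TZVP//B3LYP-D3(BJ)/def2-SVP in the gas phase on path 1. Path 3 comes to a barrier of 1.1 kcal/mol in electronic energy above the separated molecules at ωB97M-V/def2-TZVP//B3LYP-D3(BJ)/def2-SVP in the gas phase on path 3. Path 4 shows a barrier of 0.2 kcal/mol in electronic energy above the separated molecules at ωB97M-V/def2-TZVP//B3LYP-D3(BJ)/def2-SVP in the gas phase on path 4. Path 2 has a barrier of -0.1 kcal/mol in electronic energy above the separated molecules at ωB97M-V/def2-TZVP//B3LYP-D3(BJ)/def2-SVP in the gas phase on path 2.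

Set the two exo paths side by side: the barrier in electronic energy above the separated molecules at ωB97M-V/def2-TZVP//B3LYP-D3(BJ)/def2-SVP in the gas phase of path 2 and that of path 4 lie 0.3 kcal/mol apart, which counts as about the same. Path 2 and path 4 lie too close to name a winner. What about endo and exo with one pairing of the ends? Going from path 1 to path 2 lowers the barrier in electronic energy above the separated molecules at ωB97M-V/def2-TZVP//B3LYP-D3(BJ)/def2-SVP in the gas phase by 1.4 kcal/mol, from 1.3 kcal/mol to -0.1 kcal/mol. Path 2 and path 3 differ in both pairing and name: the barrier in electronic energy above the separated molecules at ωB97M-V/def2-TZVP//B3LYP-D3(BJ)/def2-SVP in the gas phase on path 2, -0.1 kcal/mol, is lower than that on path 3, 1.1 kcal/mol. Path 1 and path 4 differ in both as well: the barrier in electronic energy above the separated molecules at ωB97M-V/def2-TZVP//B3LYP-D3(BJ)/def2-SVP in the gas phase on path 1, 1.3 kcal/mol, is higher than that on path 4, 0.2 kcal/mol. The whole series has a range of 1.4 kcal/mol between the lowest and the highest value of the barrier in electronic energy above the separated molecules at ωB97M-V/def2-TZVP//B3LYP-D3(BJ)/def2-SVP in the gas phase in the series.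

Now to the products: in rising order of the reaction energy in electronic energy between the separate, relaxed molecules of the two sides at ωB97M-V/def2-TZVP//B3LYP-D3(BJ)/def2-SVP in the gas phase: path 2, -71.1 kcal/mol, and path 4, -70.8 kcal/mol, about the same; path 1, -69.0 kcal/mol, and path 3, -68.9 kcal/mol, about the same. Does the reaction energy go along with the barrier here?

Among the four paths, in every pair that differs in both, the lower barrier in electronic energy above the separated molecules at ωB97M-V/def2-TZVP//B3LYP-D3(BJ)/def2-SVP in the gas phase goes with the lower reaction energy between the separate, relaxed molecules of the two sides.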